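Start with what the drawing gives you, the groups on and next to the reacting atoms: `F[C:8]1=[CH:4][CH2:7][CH2:1][CH:13]=[CH:2]1.N#C/[CH:9]=[CH:3]\C#N>>F[c:8]1[cH:4][cH:7][cH:1][cH:13][cH:2]1.N#C[CH2:9][CH2:3]C#N`. As drawn, from left to right, this step is a transfer of two hydrogens from a dihydroarene to an alkene, drawn as one step.

Which molecule gives up the hydrogens? The dihydroarene is `F[C:8]1=[CH:4][CH2:7][CH2:1][CH:13]=[CH:2]1`, a ring of six carbon atoms. C7 and C1 are neighbours in that ring, and each is a methylene carbon with two hydrogens. H7 on C7 and H1 on C1 are the two that leave. Beside C7 stands C4, and beside C1 stands C13. Both are alkene carbons: C4 is double-bonded to C8, and C13 to C2. Fluorine sits on C8, with C4 between it and C7, so it stands on neither of the carbons that lose a hydrogen.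

And the molecule that takes them up? The alkene `N#C/[CH:9]=[CH:3]\C#N` has a double bond between C9 and C3. Each of these carbons bears one hydrogen and one cyano group, and the two cyano groups are drawn cis.

Which bonds change? Two bonds break, H7-C7 and C1-H1. Two bonds form, H7-C9 and H1-C3. So H7 passes from C7 to C9, and H1 from C1 to C3. C9-C3 drops to a single bond. In the ring, C7-C1, C7-C4, C1-C13 and C2-C8, all drawn single on the left, gain double-bond character. C8-C4 and C13-C2, drawn double on the left, become bonds of a benzene ring.

What is new on the right? In `F[c:8]1[cH:4][cH:7][cH:1][cH:13][cH:2]1`, that benzene ring carries fluorine on C8 and one hydrogen on each of the other five ring carbons. In `N#C[CH2:9][CH2:3]C#N`, C9 and C3 each bear two hydrogens and one cyano group.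

Both barriers count from the separated molecules, at B3LYP-D3(BJ)/def2-SVP in the gas phase, with geometries and harmonic frequencies of that level; in this class two molecules meet at the saddle point. Vibrations keep half a quantum each even at absolute zero: the zero-point energy; its change on the way to the saddle point goes into the barrier. The barrier goes from 20.5 kcal/mol in electronic energy to 17.3 kcal/mol with zero-point energy: by -3.2 kcal/mol. 33 reactions counted for the class: a median correction of -3.2 kcal/mol, four in five between -3.5 kcal/mol and -2.4 kcal/mol. For a further reaction of the class: its electronic barrier less 3.2 kcal/mol, margin 0.8 kcal/mol: enough in at least four of five counted reactions. Here: 20.5 kcal/mol less 3.2 kcal/mol leaves 17.3 kcal/mol, against 17.3 kcal/mol computed: 0.0 kcal/mol apart, inside the margin. This step's electronic barrier is better taken from ωB97M-V/def2-TZVP, which on the same geometries gives 31.3 kcal/mol.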